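The forecaster thought of a ring closing as soon as it saw `CS[CH:1]=[C:2]=O.CC(C)(C)OC[CH:8]=[O:6]>>CS[C@H:1]1[C:2](=O)[O:6][C@@H:8]1COC(C)(C)C`.

As drawn, from left to right, this step is a [2+2] cycloaddition of a ketene with a carbonyl compound to a beta-lactone.

Partner A is `CS[CH:1]=[C:2]=O`, which bears C1 and C2, and partner B is `CC(C)(C)OC[CH:8]=[O:6]`, which bears O6 and C8. Partner A carries a methylthio group on C1, and partner B carries a tert-butoxymethyl group on C8. As drawn, the two bonds that form are C1-C8 and C2-O6, and the new ring holds C1, C2, O6 and C8. C1-C2 and C8-O6 each drop to a single bond.

What should these two new bonds look like at the transition state? The forecaster reasoned that C2 would be the electrophilic site, placed between a carbonyl oxygen and a terminal carbon with a donating sulfur lone pair. O6 should therefore approach C2 first, and that bond should stand close to its product value. The forecaster expected C1-C8 to lag and stay long, because it would join two carbons that were only weakly activated.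

How high should the climb be? The forecaster reasoned that the methylthio group would push electron density into the ketene and make C2 less electrophilic, which should raise the barrier. The same group should then stabilize the charge developing at C1, and that would partly compensate. The tert-butoxymethyl group should leave the aldehyde of ordinary electrophilicity. The forecaster reasoned that no catalyst or acid would activate the carbonyl, and it judged the barrier from all of this.

Where on the path should the transition state lie? The forecaster concluded that the average of one advanced bond and one hardly begun would place it at the central point of the path.

Now the energies. What follows is electronic energy at B3LYP-D3(BJ)/def2-SVP in the gas phase wherever nothing else is named, with each barrier counted from the separated molecules. Between the two sides of the drawing, the calculation finds a -32.9 kcal/mol reaction energy in electronic energy between the separate, relaxed molecules of the two sides at B3LYP-D3(BJ)/def2-SVP in the gas phase.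

What does the climb consist of? In the calculation, the 22.1 kcal/mol of electronic energy to distort partner A, the 5.5 kcal/mol of electronic energy to distort partner B and the electronic interaction energy of -12.7 kcal/mol between them add up to the barrier of 14.9 kcal/mol in electronic energy above the separated molecules at B3LYP-D3(BJ)/def2-SVP in the gas phase. The blind forecast of 28.0 kcal/mol for the barrier in electronic energy above the separated molecules at B3LYP-D3(BJ)/def2-SVP in the gas phase lies 13.1 kcal/mol over the calculated value.

The geometry comes next. The path runs in one stage. The optimised structure has C1-C8 at 2.47 Å at the transition state. The forecast of 2.30 Å for C1-C8 is 0.17 Å shorter than the calculated value. On the oxygen side, the same structure has C2-O6 at 1.71 Å. The forecast of 1.80 Å for C2-O6 is 0.09 Å longer than the calculated value and counts as a hit. The closed ring carries C1-C8 at 1.54 Å at the product end of the path and C2-O6 at 1.36 Å.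

One question remains, and it needs a measure of bonding: here the bond orders are of Wiberg's kind, in the IAO basis and the charges are IAO charges. The calculation reports C1-C8 with a bond order of 0.22 at the transition state and C2-O6 with a bond order of 0.50. Within the two partners stand C1-C2 with a bond order of 1.37 and C8-O6 with a bond order of 1.45. C1-C8 has covered 23% of the way to its product bond order, and C2-O6 has covered 47% of the way to its product bond order. In bond order, C2-O6 thus falls short of the guess that it would stand close to its product value. On average the two forming bonds stand at 35% of their change in bond order, and the same structure has a synchronicity of 0.66 at the transition state. The blind forecast that the transition state would be central does not hold: the saddle point is early.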